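`O=C1CC[N+:2](=[CH2:7])[N-:6]1.C1CC1[CH:4]=[CH2:3]>>O=C1CC[N:2]2[CH2:7][C@H:4](C3CC3)[CH2:3][N:6]12`

`O=C1CC[N+:2](=[CH2:7])[N-:6]1.CNC(=O)[CH:4]=[CH2:3]>>CNC(=O)[C@H:4]1[CH2:7][N:2]2CCC(=O)[N:6]2[CH2:3]1`

One class holds both reactions shown: taken from left to right as drawn, either one is a 1,3-dipolar cycloaddition of an azomethine imine to an alkene.

The cyclopropyl member and the methylcarbamoyl member start from the same azomethine imine, a five-membered ring with a carbonyl group in it. Its ring nitrogen N2 carries the positive charge and a double bond out to the methylene carbon C7. Its neighbour N6, bonded to the carbonyl carbon, carries the negative charge. The partner on the left-hand side is an alkene with a methylene end, C3, and a substituted end, C4. On the right-hand side of each reaction stands one neutral molecule with two five-membered rings that share an edge. Two bonds form: C7-C4 and N6-C3. C7-N2 drops to a single bond, and so does C4-C3. The formal charges on N2 and N6 are gone. The one group that is changed sits on C4, an atom whose bonds change, on both sides of the arrow. In the cyclopropyl member it is a cyclopropyl ring, joined to C4 through one ring carbon. In the methylcarbamoyl member it is the methylcarbamoyl group, joined to C4 through its carbonyl carbon, with the methyl on the amide nitrogen.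

Neither the kind of energy nor the medium changes: each number is an electronic reaction energy in the gas phase; a difference of 1.0 kcal/mol or less is too close to call; above that, the lower reaction energy is the more negative or less positive one; the same structures, those optimised at B3LYP-D3(BJ)/def2-SVP, are used at both levels; for both members the reaction energy is taken between the separate, relaxed molecules of the two sides, right-hand side less left-hand side.

The cyclopropyl member's reaction energy at B3LYP/def2-SVP amounts to -35.0 kcal/mol, the methylcarbamoyl member's to -36.2 kcal/mol; the methylcarbamoyl member's reaction energy is the lower of the two, by 1.2 kcal/mol.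

At B3LYP-D3(BJ)/def2-SVP the cyclopropyl member shows a reaction energy of -41.8 kcal/mol, the methylcarbamoyl member one of -44.4 kcal/mol; the methylcarbamoyl member's reaction energy is the lower of the two, by 2.6 kcal/mol.

The difference, the methylcarbamoyl member's reaction energy less the cyclopropyl member's, is what a formal exchange would cost or give: the methylcarbamoyl member's reaction forwards together with the cyclopropyl member's backwards.

Putting B3LYP-D3(BJ)/def2-SVP in place of B3LYP/def2-SVP shifts the cyclopropyl member's reaction energy by -6.8 kcal/mol and the methylcarbamoyl member's by -8.2 kcal/mol; the difference between the two changes by 1.4 kcal/mol, from -1.2 kcal/mol to -2.6 kcal/mol.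

For 288 counted pairs from 303 reactions of the class, the median sizes are 8.4 kcal/mol for the shift of a reaction energy and 0.7 kcal/mol for the change of a difference; in eight pairs out of ten the change stays at 1.4 kcal/mol or less; of 199 pairs with a lower member at B3LYP/def2-SVP, that member is still the lower at B3LYP-D3(BJ)/def2-SVP in 174, the other one in 2, and the call is too close in 23; the pairs counted for the class include this pair.

For one more pair from the class, take the difference as it stands at B3LYP/def2-SVP and use that value at B3LYP-D3(BJ)/def2-SVP: eight pairs out of ten stay within 1.4 kcal/mol; the lower member stays the lower in 174 of 199 pairs that can be ranked; a difference changes by 0.7 kcal/mol in the median, a reaction energy on its own shifts by 8.4 kcal/mol: at least twice as much; whether either level is right in itself, these counts do not say.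

This pair's own difference changes by 1.4 kcal/mol between the two settings, within the rule's 1.4 kcal/mol; the ranking is the same both times: the methylcarbamoyl member lies lower at B3LYP/def2-SVP and at B3LYP-D3(BJ)/def2-SVP.

How often such an estimate holds was counted on some computed cases of the class; for further cases it may hold less often.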